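Look first at what sits on the reacting atoms. In `C[C:8]#[N+:5][O-:6]` the carbon C8 bears a methyl group and is tied to N5, which carries a formal positive charge, while O6 at the end carries the negative one. In `CN(C)/[CH:9]=[CH:7]/C#N` the alkene carbon C9 bears the dimethylamino group and C7 bears the cyano group, the two placed trans. The product `CN(C)[C@H:9]1[C:8](C)=[N:5][O:6][C@@H:7]1C#N` is a ring of five atoms as drawn. Which bonds make it? C8-C9 forms and O6-C7 forms, while C9-C7 drops to a single bond and C8-N5 drops to a double bond.

How high should the climb be? The forecaster reasoned that the amino group would push up the filled orbital of the alkene while the cyano group would pull down the empty one. It reasoned that such a narrow orbital gap should ease the addition compared with a plain alkene, and it thought that the substituents would add back some cost. For the reaction energy the forecaster argued that two pi bonds would be traded for two sigma bonds with a large release. It thought that the lost link between amino and cyano groups would take a little of that away.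

Now you need a convention: barriers are counted from the separated molecules; unless something else is named they are given in electronic energy, in the gas phase, at ωB97M-V/def2-TZVP//B3LYP-D3(BJ)/def2-SVP. For this saddle point the calculation finds a barrier in electronic energy above the separated molecules at ωB97M-V/def2-TZVP//B3LYP-D3(BJ)/def2-SVP in the gas phase that comes to 22.2 kcal/mol. On the height of the climb, the blind forecast of 12.0 kcal/mol for the barrier in electronic energy above the separated molecules at ωB97M-V/def2-TZVP//B3LYP-D3(BJ)/def2-SVP in the gas phase was 10.2 kcal/mol too low. The whole step ends with a reaction energy in electronic energy between the separate, relaxed molecules of the two sides at ωB97M-V/def2-TZVP//B3LYP-D3(BJ)/def2-SVP in the gas phase that comes to -34.1 kcal/mol. The blind forecast of -40.0 kcal/mol for the reaction energy in electronic energy between the separate, relaxed molecules of the two sides at ωB97M-V/def2-TZVP//B3LYP-D3(BJ)/def2-SVP in the gas phase was 5.9 kcal/mol too low.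

What happens as you change the kind of energy? To begin with, going from electronic energy to electronic energy with zero-point energy at B3LYP-D3(BJ)/def2-SVP in the gas phase moves the barrier, counted from the separated molecules, by 0.7 kcal/mol, which counts as about the same. One rung on, going from electronic energy to enthalpy at B3LYP-D3(BJ)/def2-SVP in the gas phase moves the barrier, counted from the separated molecules, by 0.1 kcal/mol, which counts as about the same. The free energy of activation is the difference in free energy between the saddle point and the chosen starting point, thermal and entropic terms included. Here going from electronic energy to free energy (harmonic, 1 atm) at B3LYP-D3(BJ)/def2-SVP in the gas phase raises the barrier, counted from the separated molecules, by 12.9 kcal/mol. With the other handling of the soft vibrations you get a barrier in free energy (low modes after Grimme, 1 atm) above the separated molecules at ωB97M-V/def2-TZVP//B3LYP-D3(BJ)/def2-SVP in the gas phase that comes to 35.6 kcal/mol. Change the standard state as well and the same saddle point has a barrier in free energy (low modes after Grimme, 1 M) above the separated molecules at ωB97M-V/def2-TZVP//B3LYP-D3(BJ)/def2-SVP in the gas phase that comes to 33.7 kcal/mol.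

And from where do you count? The two partners can form a complex, and from that zero the computed result is a barrier in electronic energy above the complex of the two partners at ωB97M-V/def2-TZVP//B3LYP-D3(BJ)/def2-SVP in the gas phase that comes to 30.7 kcal/mol. In free energy from that same complex there is a barrier in free energy (low modes after Grimme, 1 atm) above the complex of the two partners at ωB97M-V/def2-TZVP//B3LYP-D3(BJ)/def2-SVP in the gas phase that comes to 32.2 kcal/mol. As for the distance between the two zeros, counted from the complex of the two partners the barrier in electronic energy at B3LYP-D3(BJ)/def2-SVP in the gas phase is 10.7 kcal/mol higher than counted from the separated molecules. One caution: in a basis of this size each partner borrows the other's basis functions once the two are close, which lowers the complex and the transition state by a few kcal/mol against the separated molecules (basis-set superposition).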